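In `C[N-:9][N+:6]#[C:4]C(F)(F)F.CC(=O)O[C:5]1=[CH:1]CCC1>>CC(=O)O[C@@:5]12CCC[C@@H:1]1[C:4](C(F)(F)F)=[N:6][N:9]2C`, which bonds between the labelled atoms are made and broken, and what barrier does the step carry? As drawn, from left to right, this step is a 1,3-dipolar cycloaddition of a nitrile imine to an alkene.

C4-C1 and N9-C5 are the two bonds that form. No bond breaks outright. C1-C5 drops to a single bond, and C4-N6 goes from the triple bond drawn in the reactant to a double bond.

The nitrile imine `C[N-:9][N+:6]#[C:4]C(F)(F)F` is an open chain of three reacting atoms: C4, N6 and N9. N6 carries the formal positive charge and N9 the formal negative charge. N9 bears a methyl group, and C4 bears a trifluoromethyl group. The two ends of this chain, C4 and N9, take up the new bonds, while the central N6 takes none.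

The alkene `CC(=O)O[C:5]1=[CH:1]CCC1` is a cyclopentene ring with an acetate group joined through oxygen to C5. C5 and C1 are the two alkene carbons. C5 carries no hydrogen: it bears the acetate oxygen and a ring methylene. C1 bears one hydrogen and another ring methylene. The three methylene groups of the ring take no part in the bond changes. So C4 meets the hydrogen-bearing alkene carbon C1, and N9 meets the acetate-bearing carbon C5.

The product `CC(=O)O[C@@:5]12CCC[C@@H:1]1[C:4](C(F)(F)F)=[N:6][N:9]2C` holds a new five-membered ring of C5, C1, C4, N6 and N9, fused to the carbocycle along C1-C5. Both formal charges are gone. C5 now bears the acetate oxygen and N9, C1 bears C4 and its hydrogen, and C4 keeps its trifluoromethyl group beside the double bond to N6.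

The geometries come from B3LYP-D3(BJ)/def2-SVP; the barriers, electronic energies in the gas phase, count from the complex of the two partners. Counted from the separated molecules this step's barrier at B3LYP-D3(BJ)/def2-SVP is negative, -0.5 kcal/mol: the two first bind to a complex 10.0 kcal/mol below them, and the saddle point still lies below where they started; so the barriers here count from that complex. One caution: in a basis of this size each partner borrows the other's basis functions once the two are close, which lowers the complex and the transition state by a few kcal/mol against the separated molecules (basis-set superposition). This step's barrier is 9.5 kcal/mol at B3LYP-D3(BJ)/def2-SVP and 11.5 kcal/mol at B3LYP-D3(BJ)/def2-TZVP: it moves by +2.0 kcal/mol. The class's own record, 285 steps computed alike: a median move of +0.7 kcal/mol, eight of ten from +0.1 kcal/mol to +1.5 kcal/mol: this step lies over the upper end of that span. Add the class's median to a barrier at B3LYP-D3(BJ)/def2-SVP: in eight of ten or more of these steps the sum lay within 0.8 kcal/mol of the barrier at B3LYP-D3(BJ)/def2-TZVP; on a next step of the class allow for as much. For this step the sum is 10.2 kcal/mol and the barrier at B3LYP-D3(BJ)/def2-TZVP 11.5 kcal/mol: 1.3 kcal/mol apart, outside the allowance; taken as it is, the barrier at B3LYP-D3(BJ)/def2-SVP misses that at B3LYP-D3(BJ)/def2-TZVP by 2.0 kcal/mol; this step is itself among the 285 steps counted.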